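Which bonds does the step `CCC[C:7](=[CH2:8])[CH2:5][O:4][C:3](OC)=[S:1]>>CCC[C:7]([CH2:8][S:1][C:3](OC)=[O:4])=[CH2:5]` make and break, and what stands at its reacting atoms? In the reactant, `[CH2:8]=[C:7](CCC)[CH2:5][O:4][C:3](=[S:1])OC`, C7 bears no hydrogen: its three partners are a propyl chain, the terminal methylene carbon C8 through a double bond, and the methylene carbon C5 through a single bond. C5 is bound to O4, which links it to C3. C3 carries a methoxy group and a double bond to S1, a terminal atom with no other partner. In the product, `[CH2:5]=[C:7](CCC)[CH2:8][S:1][C:3](=[O:4])OC`, C7 holds the propyl chain, a single bond to the methylene carbon C8 and a double bond to C5, the terminal methylene carbon on this side. C8 is bound to S1, which links it to C3. C3 carries the methoxy group and a double bond to O4, the terminal atom on this side. As drawn, from left to right, this step is a [3,3] rearrangement of an O-allylic thiono compound to the S-allylic thiolo compound, drawn as one step. S1-C8 forms and is the new bond on the product side. O4-C5 breaks and is gone from it. C3-O4 rises to a double bond, and S1-C3 drops to a single bond. In the carbon chain, C5-C7 rises to a double bond, and C7-C8 drops to a single bond. Reaction energies are differences between the reactant and the product, each at its lowest located minimum; the energies are electronic, in the gas phase; one set of geometries, optimised at B3LYP-D3(BJ)/def2-SVP, serves both levels. This step's reaction energy reads -15.0 kcal/mol at B3LYP-D3(BJ)/def2-SVP and -16.3 kcal/mol at ωB97M-V/def2-TZVP: a shift of -1.3 kcal/mol. Over 344 counted steps of this class, the shift has its median at -1.3 kcal/mol; -1.9 kcal/mol to -0.8 kcal/mol holds eight of ten; this step is among those counted and lies inside that span. As to a further step of the class, the reaction energy at ωB97M-V/def2-TZVP is estimated as the one at B3LYP-D3(BJ)/def2-SVP less 1.3 kcal/mol; the margin is 0.6 kcal/mol, that span's farthest reach from its median; what the margin covers is the shift's spread among the counted steps, not the error of either level. On this step -15.0 kcal/mol less 1.3 kcal/mol gives -16.3 kcal/mol, which is the value computed at ωB97M-V/def2-TZVP to the tenth.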